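The forecaster could see the structures, the bonds that change, the level and the medium; it could see no number of the calculation, neither an energy nor a length. The reaction as drawn is `Fc1c(F)c(F)c([N:9]=[N+:1]=[N-:5])c(F)c1F.c1coc([C:7]#[CH:3])c1>>Fc1c(F)c(F)c(-[n:9]2[n:1][n:5][c:7](-c3ccco3)[cH:3]2)c(F)c1F`. As drawn, from left to right, this step is a 1,3-dipolar cycloaddition of an azide to an alkyne. Partner A is `[N-:5]=[N+:1]=[N:9]c1c(F)c(F)c(F)c(F)c1F`, which bears N1, N5 and N9, and partner B is `[CH:3]#[C:7]c1ccco1`, which bears C3 and C7.

What can anyone read off these drawings? N9 carries a benzene ring with five fluorines, C7 carries the furan ring, and C3 bears a hydrogen at the end of the triple bond. Two bonds form, N9-C3 and N5-C7. The product holds a new five-membered ring of three nitrogens and two carbons. None of that says how high the climb is, how long the two new bonds are at the saddle point, or how far the change has gone there.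

The forecaster reasoned that the five fluorines would make partner A strongly electron-poor. It reasoned that the furan ring would raise the filled orbital of partner B and make C3 the nucleophilic end. The forecaster argued that N9 should pair with C3 on those terms, mistaking N9 for the electrophilic end, which in an azide is the terminal nitrogen, N5. The forecaster concluded that N9-C3 would be the shorter of the two forming bonds at the transition state and that N5-C7 would lag behind it. It reasoned that this supposed electronic match should trim the barrier of the step. The forecaster guessed one figure for that barrier. The forecaster pictured the reacting angles as already bent at the saddle point and concluded that the transition state would be central.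

Now the calculation, one question at a time. How high is the climb? Here the level is ωB97M-V/def2-TZVP//B3LYP-D3(BJ)/def2-SVP in the gas phase, energies are told in electronic energy and a barrier is measured from the separated molecules, save where something else is named. Does a surrounding medium move it? At B3LYP-D3(BJ)/def2-SVP, in electronic energy, the SMD (solvation model based on density) continuum model of toluene in place of the gas phase moves the barrier, counted from the separated molecules, by 0.1 kcal/mol: the two values count as about the same. At B3LYP-D3(BJ)/def2-SVP, in electronic energy, a conductor-like polarizable continuum model of acetonitrile in place of the gas phase raises the barrier, counted from the separated molecules, by 2.5 kcal/mol. And how far does the figure move with the method? With the saddle point and the minima on both sides kept as optimised at B3LYP-D3(BJ)/def2-SVP, the barrier in electronic energy above the separated molecules in the gas phase comes to 11.2 kcal/mol at B3LYP-D3(BJ)/def2-SVP, 15.0 kcal/mol at B3LYP-D3(BJ)/def2-TZVP, 17.4 kcal/mol at M06-2X/6-311+G(d,p), 20.0 kcal/mol at M06-2X/def2-TZVP and 17.1 kcal/mol at ωB97M-V/def2-TZVP. The blind forecast of 19.5 kcal/mol for the barrier in electronic energy above the separated molecules at ωB97M-V/def2-TZVP//B3LYP-D3(BJ)/def2-SVP in the gas phase turned out 2.4 kcal/mol too high.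

What lies at the far end of the path? The calculation arrives at a reaction energy of -72.2 kcal/mol at ωB97M-V/def2-TZVP//B3LYP-D3(BJ)/def2-SVP in the gas phase, in electronic energy, between the separate, relaxed molecules of the two sides.

What does the saddle point cost each molecule? Bending each one into its saddle-point shape is one part of the account. The electronic distortion energy of partner A at B3LYP-D3(BJ)/def2-SVP in the gas phase, 17.6 kcal/mol, is larger than that of partner B, 8.1 kcal/mol. Set against it stands an electronic interaction energy of -14.6 kcal/mol between the two distorted partners at the transition state at B3LYP-D3(BJ)/def2-SVP in the gas phase. Which pair of frontier orbitals stands closer? The gap from the HOMO of partner B to the LUMO of partner A at B3LYP-D3(BJ)/def2-SVP, 4.4 eV, is smaller than the gap from the HOMO of partner A to the LUMO of partner B at B3LYP-D3(BJ)/def2-SVP, 6.1 eV. Does charge pass between the two molecules? The bond orders are of Wiberg's kind, in the IAO basis and the charges are IAO charges, at B3LYP-D3(BJ)/def2-SVP. Partner B has given up 0.05 e of charge at the transition state, and partner A has taken up 0.05 e of charge at the transition state.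

How long are the two forming bonds at the saddle point? The optimised structure has an N9-C3 distance of 2.21 Å at the transition state. The forecast of 2.14 Å for N9-C3 turned out 0.07 Å too short, which counts as a hit. The other forming bond shows an N5-C7 distance of 2.16 Å. The forecast of 2.30 Å for N5-C7 turned out 0.14 Å too long, which counts as a hit. Where do the two bonds end? The ring closes with an N9-C3 distance of 1.37 Å at the product end of the path and an N5-C7 distance of 1.37 Å.

Distances alone leave open how much bonding is present, so what do the bond orders say? The forming pair shows N9-C3 with a bond order of 0.27 at the transition state and N5-C7 with a bond order of 0.30. The structure also has N1-N5 with a bond order of 2.13 and C3-C7 with a bond order of 2.43. The two forming bonds have made 23% of their change in bond order on average. The calculation assigns a synchronicity of 0.96 at the transition state. At the transition state, N5-C7 and N9-C3 are about equally far along. Along the path the bonds change in one stage. What, then, of the position of the saddle point on the path? The blind forecast that the transition state would be central does not hold: the saddle point is early.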